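The ring of atoms in which the bonds change counts six at the transition state of `F[C:9](=[CH2:7])[CH:4]=[O:3].CCO[CH:6]=[CH2:5]>>CCO[C@H:6]1[O:3][CH:4]=[C:9](F)[CH2:7][CH2:5]1`, and this transition state is exo. Read from its oxygen end, the carbonyl partner is a chain of four atoms: O3 is doubly bonded to C4, C4 is singly bonded to C9, and C9 is doubly bonded to the methylene end C7. C9 also carries the fluorine, and C4 carries a hydrogen. The two ends of this chain are O3 and C7. The other partner offers two atoms joined by a double bond: C6, which carries the ethoxy group through its oxygen, and the methylene end C5. Four atoms and two atoms make up the six of the ring.

The product shows which ends meet: C7 is joined to C5, and O3 is joined to C6. So C7-C5 forms as a new carbon-carbon bond and O3-C6 forms as a new carbon-oxygen bond, both in the same step, and no bond breaks. Around the ring, the three double bonds of the reactants give way: C4-O3, C7-C9 and C5-C6 each drop to a single bond, while C9-C4 rises to a double bond. The product is a six-membered ring with O3 as its one ring oxygen. Its one remaining double bond joins C4 and C9, and C5 and C7 are now two neighbouring methylene groups in the ring. C9 keeps the fluorine and C6 keeps the ethoxy group, so C6 is bonded to two oxygens and is the stereocentre as drawn.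

Each number in a solvent rests on single points at the gas-phase geometries, in electronic energy at B3LYP-D3(BJ)/def2-SVP, and is set against the gas phase; the barrier is counted from the complex of the two partners; up to 0.5 kcal/mol counts as about the same. The calculation gives this step a barrier of 17.0 kcal/mol in the gas phase. Acetonitrile lowers the barrier by 1.5 kcal/mol in the conductor-like model and lowers it by 2.1 kcal/mol in SMD. Toluene lowers the barrier by 0.8 kcal/mol in the conductor-like model and lowers it by 1.4 kcal/mol in SMD. Acetonitrile leaves the barrier 0.7 kcal/mol below where toluene leaves it, both in the conductor-like model. By charge is meant the IAO charge. The labelled atoms are O3, C4, C9, C7, C5 and C6 as drawn, and at them C7-C5 and O3-C6 form, C9-C4 rises to a double bond, and C7-C9, C4-O3 and C5-C6 each drop to a single bond. Signs aside, the labelled atoms bear about as much charge at the transition state as at the reactant end of the path. In every 100 steps computed alike whose labelled atoms bear about as much charge, signs aside, at the transition state, acetonitrile in the conductor-like model lowers the barrier in 54, raises it in 13 and leaves it about the same in 33: this step belongs to the 54 with the lower barrier; in SMD acetonitrile lowers this step's barrier.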